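I start with what is drawn: `NC(=O)C1CCN(Cc2cccc(C#CCC[N:6]3CCCCC3)c2)CC1.CNC(=O)[CH2:2][Cl:7]>>CNC(=O)[CH2:2][N+:6]1(CCC#Cc2cccc(CN3CCC(C(N)=O)CC3)c2)CCCCC1.[Cl-:7]`. N6 sits in a six-membered piperidine ring. It has three carbon neighbours, two in the ring and one on the chain that runs to the alkyne. It bears no hydrogen. C2 is a methylene carbon bonded to Cl7 and to the carbonyl carbon of an amide group. That amide nitrogen bears a methyl group and one hydrogen. I leave the far end of the substrate alone.

Which bonds change? N6-C2 forms. C2-Cl7 breaks. Two neutral molecules go in. In the product N6 bears a formal positive charge and Cl7 is chloride.

As drawn, the step is an SN2 attack on an alkyl halide by a tertiary amine.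

Now the forecast, before any number. The forecaster reasoned that making a cation and an anion from neutral partners should be costly. The forecaster argued that the amide carbonyl next to C2 would ease the attack. It reasoned that the amide hydrogen could lean toward the departing chlorine. The forecaster judged that the piperidine nitrogen should be a good nucleophile. It expected a barrier below that of a simple alkyl chloride. The forecaster pictured a late transition state with a strongly stretched carbon-chlorine bond. It expected the N6-C2 bond to remain noticeably longer than a finished ammonium bond. The forecaster thought that the alkyl groups on N6 would keep that bond from getting shorter.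

Now the bonds. I want a scale for each. For the breaking bond I note C2-Cl7 at 1.79 Å at the start of the path. For the forming bond I note N6-C2 measuring 1.51 Å at the product end of the path. The saddle point shows 2.06 Å for N6-C2 and 2.34 Å for C2-Cl7 at the saddle. The forecast of 2.00 Å for N6-C2 proved 0.06 Å too short. As for the breaking bond, the forecast of 2.38 Å for C2-Cl7 came out 0.04 Å too long.

One note: GFN2-xTB provided charges and Wiberg bond orders. How far has each bond changed? I read N6-C2 with a bond order of 0.37 at the saddle point and C2-Cl7 with a bond order of 0.48. Which partner gives up charge? The substrate has given up charge at the saddle point, and the chloroacetamide has taken up charge at the saddle point.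

Now the height. I fix the terms: the zero is the partners' complex, with gas-phase free energy (Grimme's treatment of low modes, at 298 K and 1 atm), except where stated. The source of energies and geometries is OrbMol v2 (a neural network potential). The climb comes out as a 33.4 kcal/mol barrier. The blind forecast of 23.0 kcal/mol for the barrier was 10.4 kcal/mol too low. The barrier belongs to one starting conformer. The potential imitates ωB97M-V in def2-TZVPD.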